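At the reactant end of the path there are two molecules to draw. One is `C[N-:9][N+:6]#[C:3]c1ccccc1`: a methyl group on N9, which carries the formal negative charge, then N6 with the formal positive charge, then a triple bond from N6 to C3, and a phenyl ring on C3. The other is `C[C:8]#[C:4]C(F)(F)F`: a triple bond between C8 and C4, with a methyl group on C8 and a trifluoromethyl group on C4. The product is drawn as `C[n:9]1[n:6][c:3](-c2ccccc2)[c:4](C(F)(F)F)[c:8]1C`, a five-membered ring with two nitrogens bonded to each other and no formal charge left on it.

The step drawn here, read from left to right, is a 1,3-dipolar cycloaddition of a nitrile imine to an alkyne.

Comparing the two sides, two bonds form: C3-C4 and N9-C8. The substituents all stay where they were: the methyl group on N9, the phenyl ring on C3, the trifluoromethyl group on C4 and the methyl group on C8. Reading round the new ring from N9, the atoms run N6, C3, C4, C8, and back to N9. So the phenyl ring and the trifluoromethyl group end up on neighbouring ring carbons, and the methyl group on C8 stands next to the methyl-bearing N9.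

What is open is the course of the path between those two drawings. The level is B3LYP-D3(BJ)/def2-SVP in the gas phase and the energies are given in electronic energy, unless something else is named; a barrier is counted from the complex of the two partners. By bond order is meant the Wiberg bond order in the IAO basis.

Where on the path does the transition state lie? The transition state comes at 24% of the stretch of the path in which the bonds change. Judged by how far the bond changes have come at the transition state, 15% on average (under 40% early, over 60% late), the transition state is early; the per cent of the stretch says where it lies on the way, which is another measure.

How high is that point? The calculation puts the climb at an 8.2 kcal/mol barrier in electronic energy above the complex of the two partners at B3LYP-D3(BJ)/def2-SVP in the gas phase. Beside that figure stands an 8.8 kcal/mol barrier in electronic energy above the complex of the two partners at ωB97M-V/def2-TZVP//B3LYP-D3(BJ)/def2-SVP in the gas phase.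

Do C3-C4 and N9-C8 change together, or one after the other? Along the path C3-C4 and N9-C8 change together. At what point of the stretch does each stand at the midpoint of its change? C3-C4 reaches half of its change at 53% of the stretch of the path in which the bonds change, and N9-C8 reaches half of its change at 55% of that stretch.

Take the pair C3 and C4 and the pair N9 and C8 again, the atoms of the two new bonds: 49% into the stretch of the path in which the bonds change, the electronic energy at B3LYP-D3(BJ)/def2-SVP in the gas phase stands at 1.8 kcal/mol below the complex of the two partners; C3-C4 is 2.08 Å long (bond order 0.55), N9-C8 is 2.05 Å long (0.53). Now the same two pairs of atoms, with the ring of N9, N6, C3, C4 and C8 in view: 97% into that stretch the energy stands at -78.4 kcal/mol; C3-C4 is 1.51 Å long (bond order 1.18), N9-C8 is 1.41 Å long (1.20).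

The point at 97% of that stretch is not the path's end: its energy stands 27.8 kcal/mol above the minimum at the product end of the path. For the step as drawn, the calculation gives a reaction energy of -106.2 kcal/mol in electronic energy between the minima at the two ends of the path at B3LYP-D3(BJ)/def2-SVP in the gas phase.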